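`Brc1ccc([C@@H:5]2[CH:9]=[CH:7][CH:6]=[CH:4]2)cc1>>Brc1ccc([C:5]2=[CH:9][CH:7]=[CH:6][CH2:4]2)cc1` Of the three places along the path, at which is the hydrogen on the saturated carbon of the cyclopentadiene ring most positive?

As drawn, the reactant is a cyclopentadiene whose one saturated ring carbon bears a hydrogen and a para-bromophenyl group; the other four ring carbons make up a conjugated diene. In the product the hydrogen sits on the neighbouring ring carbon, and the aryl-bearing carbon has become part of the diene. One bond forms, H5-C4, and one bond breaks, H5-C5.

Reactant end of the path, transition state, product end: in that order, the named atoms' IAO charges, at B3LYP-D3(BJ)/def2-SVP, in e: H5 0.15, 0.26, 0.15; C5 -0.11, -0.06, 0.00; C9 -0.15, -0.20, -0.15; C7 -0.15, -0.15, -0.15; C6 -0.15, -0.20, -0.14; C4 -0.15, -0.19, -0.25.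

H5 is the migrating hydrogen, attached at the start to the ring carbon that holds the bromophenyl group and at the end to the adjacent ring carbon, which becomes a methylene group. For this atom the calculation shows that H5 is more positive at the transition state than at either end of the path: by 0.11 e than at the reactant end, by 0.11 e than at the product end. Taken together, the named atoms bear more charge, whatever its sign, at the transition state than at either end of the path.

Bond by bond, the Wiberg order (IAO basis, at B3LYP-D3(BJ)/def2-SVP) at the reactant end of the path, the transition state, the product end: H5-C4 0.01, 0.41, 0.92; H5-C5 0.90, 0.46, 0.00; C5-C9 1.01, 1.29, 1.68; C7-C6 1.11, 1.42, 1.79; C9-C7 1.82, 1.50, 1.15; C6-C4 1.82, 1.41, 1.04.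

H5-C4 is the new carbon-hydrogen bond, made at a ring carbon that is an end of the diene in the reactant. In the mode that belongs to the single imaginary frequency of 1177i cm-1 at the transition state, H5-C4 has the largest share of the stretching of the two forming and breaking bonds: 58%.

For the passage of H5 between the two adjacent ring carbons, the calculation gives a barrier of 24.3 kcal/mol in electronic energy above the reactant at its lowest located minimum at ωB97M-V/def2-TZVP//B3LYP-D3(BJ)/def2-SVP in the gas phase.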